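Let us draw the two diazoketones side by side, `CCO[C@@H:5](C)[C:6](=O)[CH:8]=[N+:9]=[N-:2]` and `C[C@H:5]([C:6](=O)[CH:8]=[N+:9]=[N-:2])C1OCCO1`. In each, C6 is the carbonyl carbon, C8 is the diazo carbon carrying N9 and N2, and C5 is the stereocentre bonded to C6, with a methyl group and a hydrogen on it. We have changed the remaining group on C5. In one member an ethoxy group puts an oxygen directly on C5. In the other, an acetal ring joins C5 through the carbon that lies between its ring oxygens. The change sits on an atom that both gains and loses a bond: C5-C6 breaks and C5-C8 forms. C8-N9 breaks as well, C6-C8 rises to a double bond, N9-N2 rises to a triple bond, and the products are a ketene and dinitrogen.

The forecaster reasoned that C5 would bridge C6 and C8 in the transition state and would be short of electrons there. The forecaster argued that a lone pair on the ethoxy oxygen would donate into that bridge, and that this stabilisation should lower the barrier. The forecaster expected the acetal carbon to pull electrons from C5 by induction, and it reasoned that no lone pair would be placed to compensate. The forecaster concluded that the ethoxy member would have the clearly lower barrier, and that the gap would reflect direct oxygen donation against inductive withdrawal.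

Energies are given in electronic energy at ωB97M-V/def2-TZVP//B3LYP-D3(BJ)/def2-SVP in the gas phase, unless something else is named, and a barrier is counted from the reactant at its lowest located minimum. The blind forecast that the ethoxy member would have the lower barrier does not hold: the barrier in electronic energy above the reactant at its lowest located minimum at ωB97M-V/def2-TZVP//B3LYP-D3(BJ)/def2-SVP in the gas phase for the ethoxy member, 38.2 kcal/mol, is higher than that for the 1,3-dioxolan-2-yl member, 31.6 kcal/mol. On the size of the gap, the blind forecast of 4.0 kcal/mol for the gap by which the ethoxy member would lie below the other, both barriers taken in electronic energy above the reactant at its lowest located minimum at ωB97M-V/def2-TZVP//B3LYP-D3(BJ)/def2-SVP in the gas phase, came out 10.6 kcal/mol too large. Written as one difference, the barrier in electronic energy above the reactant at its lowest located minimum at ωB97M-V/def2-TZVP//B3LYP-D3(BJ)/def2-SVP in the gas phase of the ethoxy member lies 6.6 kcal/mol above that of the 1,3-dioxolan-2-yl member.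

Now we look inside the two transition states. The charges are IAO charges and the bond orders are of Wiberg's kind, in the IAO basis, at B3LYP-D3(BJ)/def2-SVP. The group we changed stands on C5. The next bond to ask about is C5-C6. Here the share of its change in bond order that C5-C6 has made at the transition state of the 1,3-dioxolan-2-yl member, 17%, is smaller than that at the transition state of the ethoxy member, 24%. Then we turn to the bond that forms at C8. The two members are about the same in the share of its change in bond order that C5-C8 has made and the charge on C8, all at the transition state. Now the bond to dinitrogen: C8-N9 stands at 79% of its change in bond order at the transition state of the ethoxy member, and C8-N9 stands at 84% of its change in bond order at the transition state of the 1,3-dioxolan-2-yl member.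

We can also rank the bonds within each member. At the transition state of the ethoxy member, C5-C8 is less advanced than C8-N9, and at the transition state of the ethoxy member, C8-N9 is further along than C5-C6. Turning to the ring member, C8-N9 is further along than C5-C8 at the transition state of the 1,3-dioxolan-2-yl member, and at the transition state of the 1,3-dioxolan-2-yl member, C5-C6 is less advanced than C8-N9. Along the path, the transition state is early in both members.

Let us write the charges on the board next. At C5, the charge on C5 at the transition state of the ethoxy member, 0.11 e, is more positive than that at the transition state of the 1,3-dioxolan-2-yl member, -0.12 e. At C6, the charge on C6 at the transition state of the ethoxy member, 0.29 e, is more negative than that at the transition state of the 1,3-dioxolan-2-yl member, 0.33 e.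

And where does the step end? The reaction energy in electronic energy between the separate, relaxed molecules of the two sides at ωB97M-V/def2-TZVP//B3LYP-D3(BJ)/def2-SVP in the gas phase for the ethoxy member, -33.6 kcal/mol, is higher than that for the 1,3-dioxolan-2-yl member, -35.0 kcal/mol. One more look at the barriers: the barrier in electronic energy above the reactant at its lowest located minimum at B3LYP-D3(BJ)/def2-SVP in the gas phase for the 1,3-dioxolan-2-yl member, 43.2 kcal/mol, is lower than that for the ethoxy member, 44.9 kcal/mol.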